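`C[B:9](C)[CH2:6]/[CH:4]=[CH:2]/C1CCC1`

Start with what sits at the reacting atoms as drawn. B9 carries two methyl groups and the methylene carbon C6. C2, at the other end of the three-carbon chain, carries one hydrogen and a cyclobutyl group. That group is a saturated ring of four carbons, and none of its bonds is among the ones that change. C4, between C6 and C2, carries one hydrogen and nothing else beyond the chain. The reaction as drawn: `C[B:9](C)[CH2:6]/[CH:4]=[CH:2]/C1CCC1>>C[B:9](C)[C@@H:2](C1CCC1)[CH:4]=[CH2:6]`. As drawn, from left to right, this step is a 1,3-borotropic shift of an allylboron compound.

The reactant is a neutral borane with three carbons on boron: two methyl carbons and the end of the chain. C6 is a saturated methylene, and the double bond between C4 and C2 is drawn trans. No atom in either structure has a formal charge. Nothing enters or leaves, and reactant and product are isomers.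

Four bonds change, all of them along the path from B9 through C6 and C4 to C2. B9-C2 forms. B9-C6 breaks. C6-C4 rises to a double bond. C4-C2 drops to a single bond. The two methyl groups remain on boron, and the cyclobutyl group remains on C2.

In the product, `[CH2:6]=[CH:4][C@@H:2]([B:9](C)C)C1CCC1`, boron again has three carbons on it, but the chain is now attached through C2. That carbon bears B9, C4, the cyclobutyl group and one hydrogen, four different groups, and the drawing gives it one definite configuration. C6 and C4 are now a vinyl group on C2, with C6 as its methylene end.

Geometries from B3LYP-D3(BJ)/def2-SVP; on them electronic energies in the gas phase, barriers from the reactant at its lowest located minimum. This step's barrier reads 17.0 kcal/mol at B3LYP/def2-SVP and 14.9 kcal/mol at B3LYP-D3(BJ)/def2-SVP, a move by -2.1 kcal/mol. The 131 steps of its class computed alike show -2.2 kcal/mol in the median for that change, eight of ten between -3.0 kcal/mol and -1.4 kcal/mol: this step lies inside that span. What to allow for on a next step of this class computed alike: 0.8 kcal/mol around the barrier at B3LYP/def2-SVP with the class's median added, as in eight of ten or more of these steps. For this step the sum is 14.8 kcal/mol and the barrier at B3LYP-D3(BJ)/def2-SVP 14.9 kcal/mol: 0.1 kcal/mol apart, within the allowance; without the median added the miss is 2.1 kcal/mol; this step is itself among the 131 steps counted.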